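In `C[C:1](N)=[N+:4]=[CH-:7].C=[CH2:6]>>C=[CH:6][C:1](C)(N)[N:4]=[CH2:7]`, the bonds to be made are C1-C6 and C7-H6, and the bond to be broken is C6-H6. A carbon-carbon bond forms, a carbon-hydrogen bond forms, a carbon-hydrogen bond breaks and a carbon-nitrogen double bond becomes a single bond: this pattern the step shares with the other members of its class, steps that start from two molecules, all from a public data set, all recomputed alike. The class takes in which changing bonds share an atom and leaves out all else in a structure; in size the members go up to 9 non-hydrogen atoms. The nitrogen-containing reactant is an open chain in which C1 is doubly bonded to N4 and N4 is doubly bonded to C7. C1 also carries a methyl group and an amino group. N4 bears a formal positive charge and carries only its two double bonds. C7 bears a formal negative charge and carries one hydrogen. The other reactant is ethene: C6 is doubly bonded to a methylene end and carries H6 and a second hydrogen. In the same step, C6 attaches to C1 and gives up H6 to C7. C1-N4 drops to a single bond. The product is a neutral molecule with neither of the formal charges of the reactant. Its new bonds are C1-C6 and C7-H6. C1 now bears the methyl group, the amino group, N4 and a vinyl group attached through C6. N4 now has a single bond to C1 and a double bond to C7, and C7 is a methylene end carrying the former H6 and its original hydrogen. Both barriers are electronic energies in the gas phase, counted from the separated molecules, on geometries from B3LYP-D3(BJ)/def2-SVP. -0.8 kcal/mol: by so much this step's barrier moves from M06-2X/def2-TZVP, 23.2 kcal/mol, to ωB97M-V/def2-TZVP, 22.4 kcal/mol. For that change the class's median is -1.4 kcal/mol over 54 steps computed alike; eight of ten lie between -2.1 kcal/mol and -0.5 kcal/mol; this step lies inside that span. The barrier at ωB97M-V/def2-TZVP of a next step computed alike is estimated by its barrier at M06-2X/def2-TZVP with the class's median added, give or take 0.9 kcal/mol: it held in eight of ten or more of these steps. Taken as it is, this step's barrier at M06-2X/def2-TZVP misses the one at ωB97M-V/def2-TZVP by 0.8 kcal/mol; adding the median gives 21.8 kcal/mol and leaves 0.6 kcal/mol: within the allowance. This step is one of the 54 steps counted.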